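`[OH+]=C([C:5](F)=[CH2:3])[C:2](C(F)(F)F)=[CH2:7]`

Which bonds have to be made and broken across C3, C7, C5 and C2 in `[OH+]=C([C:5](F)=[CH2:3])[C:2](C(F)(F)F)=[CH2:7]>>OC1=[C:2](C(F)(F)F)[CH2:7][CH2:3][C+:5]1F`?

As drawn, from left to right, this step is a Nazarov cyclisation.

What changes between the labelled atoms? One bond is new: C3-C7 forms, and it joins the two methylene ends. No bond among these atoms breaks outright. C3-C5 drops to a single bond, and C2-C7 drops to a single bond.

What is the molecule that enters the step? The reactant `[CH2:3]=[C:5](F)C(=[OH+])[C:2](=[CH2:7])C(F)(F)F` is an open-chain cation. Its backbone runs through five carbon atoms: C3, C5, an unlabelled central carbon, C2 and C7. The central carbon is double-bonded to an oxygen atom, and that oxygen carries one hydrogen and the formal positive charge. An arm with a carbon-carbon double bond stands on each side of the central carbon: C5 with C3 on one side, C2 with C7 on the other.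

What do the reacting atoms bear? C5 bears a fluorine atom. C2 bears a trifluoromethyl group. C3 and C7 are methylene carbons, each with two hydrogens. The two atoms that meet in the new bond therefore carry hydrogens alone, and the substituents stand on their neighbours: the fluorine on the atom next to C3, the trifluoromethyl group on the atom next to C7.

What comes out of the step? The product `OC1=[C:2](C(F)(F)F)[CH2:7][CH2:3][C+:5]1F` holds a five-membered carbon ring. Going round it from the carbon with the hydroxyl group, one meets C2, C7, C3 and C5, and then the hydroxyl carbon again. C7 and C3 are now two neighbouring methylene carbons.

Where do the double bond and the charge stand in the product? The one carbon-carbon double bond as drawn lies between C2 and the hydroxyl carbon, and the oxygen is singly bonded and keeps its hydrogen. The formal positive charge is drawn on C5. C5 keeps its fluorine atom, and C2 keeps its trifluoromethyl group.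

A bond's progress is the share made of its change in Wiberg bond order from end to end of the path; the energies, electronic, in the gas phase, at B3LYP-D3(BJ)/def2-SVP, count from the minimum at the reactant end of the path. 17.5 kcal/mol up to the saddle point, -12.0 kcal/mol from end to end of the path. The saddle point has C3-C7 at 2.19 Å (bond order 0.40).

The 134 steps of its class, computed alike, have a median of 40% for how far the forming bond has come at the saddle point, and eight of ten lie between 33% and 50%; here it is 38%: this step lies inside that span. Cut in two at their median reaction energy, -5.8 kcal/mol, these steps part so: the half with the lower reaction energies has its saddle points at a median of 36%, the other half at 46%: in this class the bonds have come less far at the saddle points of the steps with the lower reaction energies; this step is of the half with the lower reaction energies. From class to class: of the 154 classes computed alike, the third whose median reaction energies are the most downhill (-108.0 kcal/mol to -35.0 kcal/mol) has its classes' saddle points at a median of 26%, the middle third 39%, the third at the uphill end (-10.0 kcal/mol to +38.3 kcal/mol) 51%; this step's class, at -5.8 kcal/mol, is of the last third; for related steps textbooks know this direction, the more downhill the earlier the saddle point, as the Hammond postulate. A next step of this step's class has 10 points to allow for around the class's median: eight of ten or more of its steps keep within that; less far the lower that next step's reaction energy.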